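`C[N:9]=[CH2:6].[H]/N=[CH:8]\[NH2:3]`

Let us draw the ring in which the bonds change: N3, C6, N9 and C8, four atoms, and that is the ring of the reacting atoms at the saddle point. On the left of the board we have the imine `C[N:9]=[CH2:6]`, with a methyl group on N9 and a methylene end at C6. Beside it stands `[H]/N=[CH:8]\[NH2:3]`, in which C8 carries the amino nitrogen N3 and an imino nitrogen that keeps its hydrogen throughout.

Now we read the product, `[H]/N=[CH:8]\[N:9](C)[CH2:6][NH2:3]`. The amino group has left C8 and sits on C6. So C6-N3 forms, N9-C8 forms and N3-C8 breaks. C6-N9, drawn double in the imine, drops to a single bond. In effect the imine has slipped itself between C8 and its amino group, and everything happens within those four atoms in the same step.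

What do we want to know? How high is the saddle point of this exchange above the two molecules taken apart? And what does that height come to when we keep the structures and change only the level at which the energy is evaluated?

We need a convention before any energy goes on the board: the level is B3LYP-D3(BJ)/def2-SVP in the gas phase and the energies are given in electronic energy, unless something else is named; a barrier is counted from the separated molecules. That is also where the saddle point and the minima were optimised; every other level is a single point on those structures.

For the list of levels we write that with the saddle point and the minima on both sides kept as optimised at B3LYP-D3(BJ)/def2-SVP, the barrier in electronic energy above the separated molecules in the gas phase comes to 49.5 kcal/mol at B3LYP-D3(BJ)/def2-SVP, 54.9 kcal/mol at B3LYP/def2-SVP, 51.6 kcal/mol at M06-2X/def2-TZVP and 52.0 kcal/mol at ωB97M-V/def2-TZVP.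

Next we set the differences beside the list, starting with the pair of levels that share everything but the dispersion term: at B3LYP-D3(BJ)/def2-SVP, in electronic energy, the D3(BJ) dispersion term lowers the barrier, counted from the separated molecules, by 5.3 kcal/mol.

Then the two levels with the other basis set, in the order of the list. For the first of them, set against B3LYP-D3(BJ)/def2-SVP, M06-2X/def2-TZVP//B3LYP-D3(BJ)/def2-SVP raises the barrier, counted from the separated molecules, by 2.1 kcal/mol, both in electronic energy in the gas phase.

For the second, set against B3LYP-D3(BJ)/def2-SVP, ωB97M-V/def2-TZVP//B3LYP-D3(BJ)/def2-SVP raises the barrier, counted from the separated molecules, by 2.5 kcal/mol, both in electronic energy in the gas phase.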